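The step as drawn: `[F:5][C:1][F:6].CC[C:9]#[C:3]N(C)C(C)=O>>CC[C:9]1=[C:3](N(C)C(C)=O)[C@:1]1([F:5])[F:6]`. As drawn, from left to right, this step is an addition of a singlet carbene to an alkyne (a cyclopropene forms).

As a bench chemist, I look first at what hangs on the carbons that react. On the left, C1 is the carbene carbon of difluorocarbene, and its only partners are the two fluorines, F5 and F6. The second molecule on the left is an alkyne with unlike ends. C9 carries an ethyl group. C3 carries a nitrogen directly, and that nitrogen bears a methyl group and an acetyl group, which makes it an amide nitrogen sitting on the alkyne carbon. One end of the triple bond therefore has a carbon group and the other end a nitrogen group.

On the right stands a single molecule, a cyclopropene with a three-membered ring of C1, C3 and C9. Two new bonds build that ring, C1-C9 and C1-C3, and both start from the same carbene carbon. C9-C3 is drawn as a triple bond on the left and as a double bond on the right: one of its three bonds is gone, and that is the only drawn bond lost. C1 now has four bonds where it had two, and C3 and C9 each have three neighbours where they had two.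

A single level serves throughout, B3LYP-D3(BJ)/def2-SVP in the gas phase, for geometries and harmonic frequencies too; in this class two molecules become one; both reaction energies are differences between the separate, relaxed molecules of the two sides, product side less reactant side; each species counts as an ideal gas at 1 atm, 298.15 K. This step's reaction energy is -64.5 kcal/mol in electronic energy and -47.2 kcal/mol in free energy: a correction of +17.3 kcal/mol. +14.2 kcal/mol is the entropy term by itself: two freely moving molecules have become one, which trades translation and rotation for vibration; zero-point energy and thermal enthalpy make up the other +3.1 kcal/mol of the correction. Over 22,021 computed steps of every class in which two molecules become one (up to 28 non-hydrogen atoms), +18.1 kcal/mol is the median correction, and from +16.1 kcal/mol to +19.7 kcal/mol lie four in five; a step of an unknown class can go by this: add 18.1 kcal/mol to its electronic reaction energy, give or take 2.0 kcal/mol. The margin is too narrow for some kinds of joining, though, whose correction is only about 15 kcal/mol. For the 239 steps counted in this class alone the correction has a median of +16.0 kcal/mol and spans +15.2 kcal/mol to +16.9 kcal/mol in four cases of five; this step's own correction lies over that range. On a further step of the class the estimate of the reaction energy in free energy is its electronic reaction energy plus 16.0 kcal/mol, give or take 0.9 kcal/mol, as far as that range reaches from the median; the two margins come from how far the corrections scatter; the error of the level itself is in neither. This step by the coarser rule: -46.4 kcal/mol, against -47.2 kcal/mol from the calculation, a gap of 0.8 kcal/mol, inside that rule's margin of 2.0 kcal/mol. By the class's rule the estimate is -64.5 kcal/mol plus 16.0 kcal/mol, or -48.5 kcal/mol: a gap of 1.3 kcal/mol to the computed -47.2 kcal/mol, outside that rule's margin of 0.9 kcal/mol; here the coarser rule comes nearer. This step's electronic reaction energy is better taken from ωB97M-V/def2-TZVP, which on the same geometries gives -57.8 kcal/mol.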